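The forecaster thought of one exchange on seeing `C[C:1](=[O:9])[C@H:8](CC#N)[Si:7](C)(C)C>>C/[C:1]([O:9][Si:7](C)(C)C)=[CH:8]\CC#N`: silicon would give up its bond to C8 for a stronger bond to O9. As drawn, from left to right, this step is a 1,3-shift of a silyl group from carbon to oxygen.

What can the drawing alone settle? C1 carries a methyl group and a double bond to O9. C8 is joined to C1 and carries Si7, one hydrogen and the cyanomethyl group, and Si7 carries three methyl groups. Si7-C8 breaks and Si7-O9 forms, while C1-O9 drops to a single bond and C8-C1 rises to a double bond. Everything past that is expectation, and each expectation needs a test.

The forecaster pictured silicon bridging C8 and O9 in a tight cycle, roughly pentacoordinate. It reasoned that this bridging and the negative charge developing on C8 should set the barrier. The forecaster argued that the cyanomethyl group should ease the loosening of Si7-C8 through induction. For the lengths, it reasoned from the two ends of the path: Si7-C8 should stretch well beyond its starting length, and Si7-O9 should remain somewhat longer than a full bond. The forecaster concluded that making and breaking should be comparably advanced. It expected a transition state in the middle of the path.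

How high is the climb? Its terms must be fixed for a height to mean anything: unless something else is named, an energy here is an electronic energy with zero-point energy at ωB97M-V/def2-TZVP on geometries from B3LYP-D3(BJ)/def2-SVP in the gas phase, and a barrier is counted from the minimum at the reactant end of the path. On that footing the calculation gives a 26.6 kcal/mol barrier in electronic energy with zero-point energy above the minimum at the reactant end of the path at ωB97M-V/def2-TZVP//B3LYP-D3(BJ)/def2-SVP in the gas phase. The blind forecast of 27.0 kcal/mol for the barrier in electronic energy with zero-point energy above the minimum at the reactant end of the path at ωB97M-V/def2-TZVP//B3LYP-D3(BJ)/def2-SVP in the gas phase was 0.4 kcal/mol too high, which counts as a hit.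

And the step as a whole? It comes with a reaction energy of -11.0 kcal/mol in electronic energy with zero-point energy between the minima at the two ends of the path at ωB97M-V/def2-TZVP//B3LYP-D3(BJ)/def2-SVP in the gas phase. Does anything stand between the two ends that has to be reckoned with? The path runs in one stage.

What about the bond that breaks? The starting structure has an Si7-C8 distance of 1.94 Å at the reactant end of the path. Next comes an Si7-C8 distance of 2.31 Å at the transition state. The forecast of 2.30 Å for Si7-C8 was 0.01 Å too short, which counts as a hit.

For the bond on the oxygen side, the calculation has an Si7-O9 distance of 1.99 Å. The forecast of 2.05 Å for Si7-O9 was 0.06 Å too long, which counts as a hit. The finished bond shows an Si7-O9 distance of 1.70 Å at the product end of the path.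

Distances are one measure; how much bonding is there at the saddle point? The terms need fixing once more: the bond orders are of Wiberg's kind, in the IAO basis and the charges are IAO charges, at B3LYP-D3(BJ)/def2-SVP. The two bonds to silicon carry an Si7-C8 bond order of 0.34 at the transition state and an Si7-O9 bond order of 0.40. The two bonds of the carbon frame carry a C8-C1 bond order of 1.35 and a C1-O9 bond order of 1.38.

What of the two atoms that end up bonded to each other? The path opens with Si7 with a charge of 1.11 e at the reactant end of the path beside O9 with a charge of -0.42 e. The saddle point shows Si7 with a charge of 1.20 e at the transition state beside O9 with a charge of -0.50 e.

How far has each bond come on its own scale? Si7-C8 has made 56% of its change in bond order, and Si7-O9 has made 53% of its change in bond order. Si7-C8 and Si7-O9 are about equally far along at the transition state, with a synchronicity of 0.97 at the transition state. On average the two forming and breaking bonds stand at 55% of their change in bond order at the transition state. The blind forecast that the transition state would be central holds: this is a central transition state.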